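`C[Si](C)(C)O[C:4](=[CH2:6])[O:7][CH2:9]/[CH:5]=[CH:3]/Br`

C4 carries two oxygens, the trimethylsilyloxy group and O7, and a double bond to the methylene end C6. O7 is bonded to C9, C9 to C5, and C5 is double-bonded to C3, the carbon that bears the bromine. The step as drawn is `C[Si](C)(C)O[C:4](=[CH2:6])[O:7][CH2:9]/[CH:5]=[CH:3]/Br>>C[Si](C)(C)O[C:4]([CH2:6][C@@H:3](Br)[CH:5]=[CH2:9])=[O:7]`. As drawn, from left to right, this step is a Claisen-type [3,3]-sigmatropic rearrangement of an allyl vinyl or allyl aryl ether, sulfide or amine. C6-C3 forms, O7-C9 breaks, C4-O7 rises to a double bond, C9-C5 rises to a double bond, C6-C4 drops to a single bond and C5-C3 drops to a single bond. The reacting atoms C6, C4, O7, C9, C5 and C3 form a ring of six atoms at the transition state, in the chair shape.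

The forecaster reasoned that the silyloxy group on C4 would push electron density into C6 and loosen O7-C9. That push should lower the barrier. The bromine on C3 should accept the negative charge expected to build there as C6 attacks, and it should help bond formation. The forecaster judged the exchange of a carbon-carbon double bond and a carbon-oxygen single bond for a carbonyl double bond and a carbon-carbon single bond to be strongly favourable. The silyl ester should reinforce that drive. Moving the bromine from its vinylic position to a secondary allylic one should cost some energy. The forecaster concluded that the step would be clearly downhill.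

The level is ωB97M-V/def2-TZVP//B3LYP-D3(BJ)/def2-SVP in the gas phase, the energies are given in electronic energy and a barrier is counted from the reactant at its lowest located minimum, unless something else is named. The calculation arrives at a 25.9 kcal/mol barrier above the reactant at its lowest located minimum, in electronic energy at ωB97M-V/def2-TZVP//B3LYP-D3(BJ)/def2-SVP in the gas phase. The blind forecast of 23.0 kcal/mol for the barrier in electronic energy above the reactant at its lowest located minimum at ωB97M-V/def2-TZVP//B3LYP-D3(BJ)/def2-SVP in the gas phase turned out 2.9 kcal/mol too low. The path of this step has its own starting point, which gives a 23.2 kcal/mol barrier above the minimum at the reactant end of the path, in electronic energy at ωB97M-V/def2-TZVP//B3LYP-D3(BJ)/def2-SVP in the gas phase.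

Other levels can be applied to the same structures. The barrier in electronic energy above the reactant at its lowest located minimum in the gas phase, always with the saddle point and the minima on both sides as optimised at B3LYP-D3(BJ)/def2-SVP, comes to 21.2 kcal/mol at B3LYP-D3(BJ)/def2-SVP, 25.9 kcal/mol at M06-2X/6-31G(d), 26.7 kcal/mol at M06-2X/def2-TZVP, 24.1 kcal/mol at PBE0-D3(BJ)/def2-SVP and 25.9 kcal/mol at ωB97M-V/def2-TZVP. Each of them can be set beside the level of the geometries themselves. Going from B3LYP-D3(BJ)/def2-SVP to PBE0-D3(BJ)/def2-SVP//B3LYP-D3(BJ)/def2-SVP, in electronic energy in the gas phase, raises the barrier, counted from the reactant at its lowest located minimum, by 2.9 kcal/mol. In the same comparison, going from B3LYP-D3(BJ)/def2-SVP to M06-2X/6-31G(d)//B3LYP-D3(BJ)/def2-SVP, in electronic energy in the gas phase, raises the barrier, counted from the reactant at its lowest located minimum, by 4.7 kcal/mol, and going from B3LYP-D3(BJ)/def2-SVP to M06-2X/def2-TZVP//B3LYP-D3(BJ)/def2-SVP, in electronic energy in the gas phase, raises the barrier, counted from the reactant at its lowest located minimum, by 5.5 kcal/mol.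

The step ends in the silyl ester `C=C[C@H](Br)CC(=O)O[Si](C)(C)C`. The step has a reaction energy that comes to -38.4 kcal/mol between the minima at the two ends of the path, in electronic energy at ωB97M-V/def2-TZVP//B3LYP-D3(BJ)/def2-SVP in the gas phase. It shows a reaction energy that comes to -38.5 kcal/mol between the minima at the two ends of the path, in electronic energy at B3LYP-D3(BJ)/def2-SVP in the gas phase. It also has a reaction energy that comes to -35.6 kcal/mol between the reactant and the product, each at its lowest located minimum, in electronic energy at ωB97M-V/def2-TZVP//B3LYP-D3(BJ)/def2-SVP in the gas phase. The blind forecast of -16.0 kcal/mol for the reaction energy in electronic energy between the reactant and the product, each at its lowest located minimum at ωB97M-V/def2-TZVP//B3LYP-D3(BJ)/def2-SVP in the gas phase turned out 19.6 kcal/mol too high.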